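What barrier and what transition state belong to the step `C[CH2:9]C.N[NH:8][CH:4]=O>>C[CH:9](C)[CH:4]=O.N[NH2:8]`? The forecaster could see the structures, the bonds that change, the level and the medium, and it could see no number of the calculation. Partner A is `C[CH2:9]C`, which bears H9 and C9, and partner B is `N[NH:8][CH:4]=O`, which bears C4 and N8. The middle carbon of partner A is C9, and it carries H9. In partner B, N8 carries an amino group and the formyl carbon C4. C9-H9 breaks and N8-C4 breaks, while C9-C4 forms and H9-N8 forms. The reacting atoms C9, H9, N8 and C4 form a ring of four atoms at the transition state.

The forecaster reasoned that an exchange between two such sigma bonds should be intrinsically difficult. It reasoned that the cyclic array of four atoms would force poor orbital overlap. It expected the hydrogen to pass through a bent bridging position between carbon and nitrogen. The forecaster judged that the groups would do little to help. The forecaster expected the conjugation of N8 with the carbonyl to be lost along the path at a cost in energy. It expected the exchange to be roughly balanced in energy, since a strong carbon-hydrogen bond and a conjugated nitrogen-carbon bond would be traded for a carbon-carbon bond and a nitrogen-hydrogen bond. The forecaster concluded that a balanced exchange and this cyclic array should give a centrally placed transition state. It expected both forming bonds to be made in part at that point. The forecaster guessed a distance for C9-C4 and a distance for H9-N8. It guessed a barrier beyond those of typical concerted hydrogen transfers.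

Now the calculation, beginning with the height of the step. Energies are given in electronic energy at M06-2X/def2-TZVP//B3LYP-D3(BJ)/def2-SVP in the gas phase, unless something else is named, and a barrier is counted from the separated molecules. The calculation gives a 74.3 kcal/mol barrier in electronic energy above the separated molecules at B3LYP-D3(BJ)/def2-SVP in the gas phase. The answer to the question of height is a 78.2 kcal/mol barrier in electronic energy above the separated molecules at M06-2X/def2-TZVP//B3LYP-D3(BJ)/def2-SVP in the gas phase. The blind forecast of 68.0 kcal/mol for the barrier in electronic energy above the separated molecules at M06-2X/def2-TZVP//B3LYP-D3(BJ)/def2-SVP in the gas phase lies 10.2 kcal/mol under the calculated value. For the whole step there is a 17.7 kcal/mol reaction energy in electronic energy between the separate, relaxed molecules of the two sides at M06-2X/def2-TZVP//B3LYP-D3(BJ)/def2-SVP in the gas phase. At this level the exchange is more uphill than the rough balance that the forecaster expected.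

Deforming each partner to its shape at the saddle point has its own price. The electronic distortion energy of partner A at B3LYP-D3(BJ)/def2-SVP in the gas phase, 47.5 kcal/mol, is larger than that of partner B, 24.7 kcal/mol. Next comes an electronic interaction energy of 2.2 kcal/mol between the two distorted partners at the transition state at B3LYP-D3(BJ)/def2-SVP in the gas phase.

The saddle point itself has a single imaginary frequency of 1603i cm-1, and the path runs in one stage. Of the stretching of the four forming and breaking bonds in the imaginary mode, C9-H9 makes up 61%, and of the stretching of the four forming and breaking bonds in the imaginary mode, H9-N8 makes up 38%. Along the path C9-H9 and H9-N8 change together.

For the new carbon-carbon bond the optimised structures give C9-C4 at 1.52 Å at the product end of the path and C9-C4 at 2.16 Å at the transition state. The forecast of 2.15 Å for C9-C4 is 0.01 Å shorter than the calculated value and counts as a hit. Around H9, the calculation places H9-N8 at 1.02 Å at the product end of the path and H9-N8 at 1.22 Å at the transition state. The forecast of 1.40 Å for H9-N8 is 0.18 Å longer than the calculated value. The two bonds that break start from C9-H9 at 1.11 Å at the reactant end of the path and N8-C4 at 1.36 Å. At the saddle point they stand at C9-H9 at 1.54 Å at the transition state and N8-C4 at 1.58 Å.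

How far each bond has come needs a measure, and here the charges are IAO charges and the bond orders are of Wiberg's kind, in the IAO basis, at B3LYP-D3(BJ)/def2-SVP. C9-C4 stands at 39% of its change in bond order at the transition state, and H9-N8 stands at 54% of its change in bond order. C9-H9 stands at 72% of its change in bond order, and N8-C4 stands at 40% of its change in bond order. On average the four forming and breaking bonds stand at 51% of their change in bond order. As to the place of the saddle point on the path, the blind forecast that the transition state would be central holds: the saddle point is central.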